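Which bonds are made and lost in `C[C:1]#[N+:3][CH2-:9].[CH2:7]=[O:5]>>C[C:1]1=[N:3][CH2:9][O:5][CH2:7]1`, and what stands at the reacting atoms? The step drawn here, read from left to right, is a 1,3-dipolar cycloaddition of a nitrile ylide to a carbonyl group.

Two bonds have to be made: C1-C7, a new carbon-carbon bond, and C9-O5, a new carbon-oxygen bond. No connection between atoms is gone on the product side, and no atom leaves its partner. The double bond C7-O5 of formaldehyde, `[CH2:7]=[O:5]`, drops to a single bond. In that molecule C7 carries two hydrogens. The other reactant is the ylide `[CH2-:9][N+:3]#[C:1]C`: C1 carries a methyl group, N3 a formal positive charge, and C9, a methylene end, a formal negative charge. The product `CC1=NCOC1` is a neutral five-membered ring holding one oxygen and one nitrogen. The triple bond of the ylide appears there as a double bond, and both formal charges are gone.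

All energies are electronic energies in the gas phase; the geometries come from B3LYP-D3(BJ)/def2-SVP and stay the same at both levels; by reaction energy is meant the difference between the separate, relaxed molecules of the two sides. This step's reaction energy reads -67.0 kcal/mol at M06-2X/def2-TZVP and -68.0 kcal/mol at ωB97M-V/def2-TZVP, a shift of -1.0 kcal/mol. In this class, with 51 steps counted, the shift has its median at -1.4 kcal/mol; -1.8 kcal/mol to -1.0 kcal/mol holds eight of ten; among those counted, this step lies at the upper end of that span. For a further step of this class, its reaction energy at M06-2X/def2-TZVP less 1.4 kcal/mol stands for the one at ωB97M-V/def2-TZVP, with a margin of 0.4 kcal/mol, as far as that span reaches from the median; such a margin covers the move from one level to the other and says nothing of the error left at the second. On this step: -67.0 kcal/mol less 1.4 kcal/mol gives -68.4 kcal/mol, where ωB97M-V/def2-TZVP gives -68.0 kcal/mol; 0.4 kcal/mol apart, inside the margin.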